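Begin at the reactant end of the path, before any bond has started to change. The step as drawn runs `FC(F)(F)[C:4]#[N+:7][O-:1].COC(=O)[C:6](CO)=[CH2:3]>>COC(=O)[C@@:6]1(CO)[C:4](C(F)(F)F)=[N:7][O:1][CH2:3]1`. As drawn, from left to right, this step is a 1,3-dipolar cycloaddition of a nitrile oxide to an alkene.

What do you have in front of you? Two separate molecules. On the left stands the nitrile oxide `[O-:1][N+:7]#[C:4]C(F)(F)F`. Read its reacting atoms along the chain: O1 sits on N7, and N7 is triply bonded to C4. N7 carries the formal positive charge and O1 the formal negative charge. C4 has one further neighbour, the carbon of a trifluoromethyl group, and that is all it bears. Its partner is the alkene `[CH2:3]=[C:6](CO)C(=O)OC`. Here C3 is a methylene end, joined by a double bond to C6. C6 bears two groups, a methyl ester and a hydroxymethyl group, and has no hydrogen of its own.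

Now, where do these atoms end up? Look at the product `COC(=O)[C@:6]1(CO)[CH2:3][O:1][N:7]=[C:4]1C(F)(F)F` and walk around its ring: O1, N7, C4, C6, C3 and back to O1. That is a ring of five atoms, and it carries no formal charges. So two bonds form, C4-C6 and O1-C3. The carbon bearing the trifluoromethyl group meets the carbon bearing the ester and the hydroxymethyl group, while the oxygen meets the methylene end. C6-C3 drops to a single bond. C4-N7 is drawn as a triple bond on the left and as a double bond on the right.

What becomes of the groups? The trifluoromethyl group stays on C4, which is now a ring carbon doubly bonded to N7. The ester and the hydroxymethyl group both stay on C6. With its new bond to C4, this atom has four carbon neighbours, and the product is drawn with one defined configuration there. C3 remains a methylene group, now lying between C6 and O1. The hydroxyl oxygen and the ester take no part in the bonds that change. At the saddle point, the reacting atoms O1, N7, C4, C6 and C3 form a ring of five atoms.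

A bond's progress is the share made of its change in Wiberg bond order from end to end of the path; the energies, electronic, in the gas phase, at B3LYP-D3(BJ)/def2-SVP, count from the complex of the two partners. The barrier comes to 13.8 kcal/mol, the reaction energy to -40.6 kcal/mol. The saddle point has C4-C6 at 2.27 Å (bond order 0.26) and O1-C3 at 2.27 Å (bond order 0.24). 27%: so far, on the mean, the two forming bonds have come at the saddle point; over 1,461 steps of the class, computed alike, the median is 26%, and the middle eight tenths run from 21% to 31%: this step lies inside that span. Of these steps the half with a reaction energy of -34.6 kcal/mol or under has its saddle points at a median of 24%, the other half at 29%: in this class the bonds have come less far at the saddle points of the more downhill steps; this step is of the more downhill half. From class to class: of the 87 classes computed alike, the third whose median reaction energies are the most downhill (-107.9 kcal/mol to -31.5 kcal/mol) has its classes' saddle points at a median of 27%, the middle third 39%, the third at the uphill end (-9.5 kcal/mol to +39.7 kcal/mol) 51%; this step's class, at -34.6 kcal/mol, is of the first third; for related steps textbooks know this direction, the more downhill the earlier the saddle point, as the Hammond postulate. In this step's class the bonds have come within 5 points of the class's median in eight of ten or more of the steps: so much to allow for on a next step of the class; less far the more downhill that next step is. For steps of this kind the more reliable ωB97M-V/def2-TZVP puts the reaction energy about 10 kcal/mol lower than B3LYP-D3(BJ)/def2-SVP does, which would make it about -51 kcal/mol for this step. At ωB97M-V/def2-TZVP the median reaction energy for this step's class would be about -45 kcal/mol in place of -34.6 kcal/mol.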